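`CO[C:6]#[CH:9].N#CCO[BH:2]OCC#N>>CO[C:6](=[CH2:9])[B:2](OCC#N)OCC#N`

`CO[C:6]#[CH:9].C1CC1O[BH:2]OC1CC1>>CO[C:6](=[CH2:9])[B:2](OC1CC1)OC1CC1`

Read from left to right, both reactions drawn here are of one class: each is a hydroboration of an alkyne by a free monomeric borane, boron and hydrogen adding to one side over four centres.

One group changes between the cyanomethyl member and the cyclopropyl member: the group on the two oxygens of the borane. In the cyanomethyl member, each of these oxygens carries a methylene that ends in a cyano group. In the cyclopropyl member, each carries a three-membered carbon ring, joined through one ring carbon. The alkyne is the same in both members: methoxyacetylene, with the methoxy group on C6 and a hydrogen on the terminal carbon C9. In the borane, the boron atom B2 bears the two oxygens and the hydrogen H2. In both members, C6-B2 forms, C9-H2 forms and B2-H2 breaks. C6-C9 is a triple bond in the alkyne and a double bond in the product. The changed group sits further off from the reacting atoms: B2 is one of them, an oxygen stands next to B2, and the group is on that oxygen. Each product is an alkene with a terminal methylene at C9. Its other alkene carbon, C6, bears the methoxy group and the boron, and the boron keeps both oxygens with their groups.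

All barriers here are electronic energies from one level, B3LYP-D3(BJ)/def2-SVP; a barrier means, for both members, the height above the separated molecules; one set of geometries, from the gas phase, serves both media; gaps of 1.0 kcal/mol or less are left uncalled.

In the gas phase, the cyanomethyl member has a barrier of 22.0 kcal/mol and the cyclopropyl member one of 26.7 kcal/mol; the gap is 4.7 kcal/mol, and the lower barrier is the cyanomethyl member's.

The barriers in a conductor-like polarizable continuum model of acetonitrile are 23.2 kcal/mol for the cyanomethyl member and 26.1 kcal/mol for the cyclopropyl member; the gap is 2.9 kcal/mol, and the lower barrier is the cyanomethyl member's.

The change from the gas phase to the conductor-like model of acetonitrile moves the cyanomethyl member's barrier by +1.2 kcal/mol and the cyclopropyl member's by -0.6 kcal/mol; the gap between the two, counted as the cyclopropyl member's barrier less the cyanomethyl member's, changes from +4.7 kcal/mol to +2.9 kcal/mol, by 1.8 kcal/mol.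

Taking the counted pairs of the class together, 37 pairs of 43 reactions, a barrier's move has a median size of 1.0 kcal/mol, a gap's move one of 0.5 kcal/mol, and eight of ten gaps move by no more than 1.3 kcal/mol; 30 of the pairs have a gap that is called in the gas phase: in the conductor-like model of acetonitrile the order is kept in 30 of these, turned round in none and too close to call in none; the count takes in this pair too.

When a further pair of the class is taken up, the gap in the conductor-like model of acetonitrile is estimated as the gap in the gas phase, plus or minus 1.3 kcal/mol in eight cases of ten; a single barrier is another matter: its median move, 1.0 kcal/mol, is at least twice the gap's, 0.5 kcal/mol; these numbers leave aside how near the continuum model comes to the truth.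

This pair's gap moves by 1.8 kcal/mol, beyond the allowance of 1.3 kcal/mol; and the order stands: the lower barrier is the cyanomethyl member's in the gas phase and in the conductor-like model of acetonitrile.

How often such an estimate holds was counted on some computed cases of the class; for further cases it may hold less often.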